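`C[C:2](=[O:3])[CH2:6][B:5](c1cccnc1)c1cccnc1`

Notes to self on this one. C6 is a methylene carbon between boron and the carbonyl carbon C2. C2 also carries a methyl group and is double-bonded to O3. B5 has three carbon neighbours: C6 and one carbon from each of two pyridine rings. The step as drawn, with one molecule on each side: `C[C:2](=[O:3])[CH2:6][B:5](c1cccnc1)c1cccnc1>>C[C:2]([O:3][B:5](c1cccnc1)c1cccnc1)=[CH2:6]`. The step drawn here, read from left to right, is a 1,3-shift of boron from carbon to oxygen in an alpha-boryl ketone. Reading the two sides against each other, B5-O3 forms and B5-C6 breaks. C2-O3 drops to a single bond and C6-C2 rises to a double bond. The product has O3 between C2 and boron, and C6 is now a methylene end.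

The forecaster reasoned that the electron-poor pyridyl rings would leave boron eager for a lone pair of O3. It pictured O3 already leaning toward boron in the reactant, which would make the crossing easy. The forecaster expected the boron-carbon bond to give way readily, with carbanion-like character at C6 stabilized next to the carbonyl. For the reaction energy, it expected the strong boron-oxygen bond to outweigh the penalty of trading a carbonyl double bond for a carbon-carbon one. The forecaster concluded that the step would run downhill.

Convention first: barriers are counted from the reactant at its lowest located minimum; unless something else is named they are given in electronic energy, in the gas phase, at ωB97M-V/def2-TZVP//B3LYP-D3(BJ)/def2-SVP. The calculation gives a barrier in electronic energy above the reactant at its lowest located minimum at ωB97M-V/def2-TZVP//B3LYP-D3(BJ)/def2-SVP in the gas phase that comes to 9.0 kcal/mol. The blind forecast of 11.0 kcal/mol for the barrier in electronic energy above the reactant at its lowest located minimum at ωB97M-V/def2-TZVP//B3LYP-D3(BJ)/def2-SVP in the gas phase came out 2.0 kcal/mol too high, which counts as a hit.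

Now the kinds of energy, one at a time. With zero-point energy the step has a barrier in electronic energy with zero-point energy above the reactant at its lowest located minimum at ωB97M-V/def2-TZVP//B3LYP-D3(BJ)/def2-SVP in the gas phase that comes to 7.7 kcal/mol. Enthalpy brings a barrier in enthalpy above the reactant at its lowest located minimum at ωB97M-V/def2-TZVP//B3LYP-D3(BJ)/def2-SVP in the gas phase that comes to 7.4 kcal/mol. The harmonic treatment of free energy yields a barrier in free energy (harmonic, 1 atm) above the reactant at its lowest located minimum at ωB97M-V/def2-TZVP//B3LYP-D3(BJ)/def2-SVP in the gas phase that comes to 8.0 kcal/mol.

The treatment of low modes after Grimme gives each vibration an entropy between that of a harmonic oscillator and that of a free rotor, closer to the rotor the softer the vibration, while zero-point energy and enthalpy stay harmonic. That treatment yields a barrier in free energy (low modes after Grimme, 1 atm) above the reactant at its lowest located minimum at ωB97M-V/def2-TZVP//B3LYP-D3(BJ)/def2-SVP in the gas phase that comes to 8.0 kcal/mol. Moving the standard state brings a barrier in free energy (low modes after Grimme, 1 M) above the reactant at its lowest located minimum at ωB97M-V/def2-TZVP//B3LYP-D3(BJ)/def2-SVP in the gas phase that comes to 8.0 kcal/mol. The harmonic counterpart is a barrier in free energy (harmonic, 1 M) above the reactant at its lowest located minimum at ωB97M-V/def2-TZVP//B3LYP-D3(BJ)/def2-SVP in the gas phase that comes to 8.0 kcal/mol.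

Last, where the step leads. The path ends on a reaction energy in electronic energy between the minima at the two ends of the path at ωB97M-V/def2-TZVP//B3LYP-D3(BJ)/def2-SVP in the gas phase that comes to -14.8 kcal/mol. The geometry level has a reaction energy in electronic energy between the minima at the two ends of the path at B3LYP-D3(BJ)/def2-SVP in the gas phase that comes to -15.4 kcal/mol. The step also shows a reaction energy in electronic energy between the separate, relaxed molecules of the two sides at ωB97M-V/def2-TZVP//B3LYP-D3(BJ)/def2-SVP in the gas phase that comes to -13.9 kcal/mol. On that final quantity, the blind forecast of -17.0 kcal/mol for the reaction energy in electronic energy between the separate, relaxed molecules of the two sides at ωB97M-V/def2-TZVP//B3LYP-D3(BJ)/def2-SVP in the gas phase came out 3.1 kcal/mol too low.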